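`N#CC/[CH:1]=[CH:3]/[CH2:8][O:4][CH:5]=[CH2:2]>>N#CC[C@H:1]([CH2:2][CH:5]=[O:4])[CH:3]=[CH2:8]`

`Fc1cccc(/[CH:1]=[CH:3]/[CH2:8][O:4][CH:5]=[CH2:2])c1>>Fc1cccc([C@@H:1]([CH2:2][CH:5]=[O:4])[CH:3]=[CH2:8])c1`

One class holds both reactions shown: taken from left to right as drawn, either one is a Claisen-type [3,3]-sigmatropic rearrangement of an allyl vinyl or allyl aryl ether, sulfide or amine.

Both reactions share one open chain of six labelled atoms, running C1, C3, C8, O4, C5, C2, and each has a single molecule on either side of the arrow. On the left-hand side, the cyanomethyl member and the 3-fluorophenyl member are ethers: O4 links the methylene carbon C8 to the vinyl carbon C5. A double bond joins C1 to C3, and another joins C5 to the terminal methylene carbon C2. On the right-hand side, each molecule is an aldehyde that also carries a terminal vinyl group. C2-C1 is a new bond, and O4-C8 is lost. C5-O4 rises to a double bond, and so does C8-C3, while C2-C5 and C3-C1 each drop to a single bond. The one changed group is a methylene carbon bearing a cyano group in the cyanomethyl member, and a benzene ring with fluorine meta to its point of attachment in the 3-fluorophenyl member. On both sides this group sits directly on C1, an atom whose bonds change. C1 is an alkene carbon on the left-hand side; on the right-hand side it is a stereocentre bonded to C2, C3, one hydrogen and the changed group.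

Right-hand side less left-hand side, taken between the reactant and the product, each at its lowest located minimum: that is either member's reaction energy; which member has the lower, that is the more negative, reaction energy is said only for differences above 1.0 kcal/mol; the four numbers rest on the structures optimised in the gas phase; only the medium changes; the reaction energies stay electronic and at B3LYP-D3(BJ)/def2-SVP.

In the gas phase the reaction energy of the cyanomethyl member is -17.5 kcal/mol and that of the 3-fluorophenyl member -12.0 kcal/mol: the cyanomethyl member is lower in reaction energy by 5.5 kcal/mol.

In a conductor-like polarizable continuum model of toluene the cyanomethyl member shows a reaction energy of -17.5 kcal/mol, the 3-fluorophenyl member one of -12.3 kcal/mol; the difference comes to 5.2 kcal/mol, and the lower value belongs to the cyanomethyl member.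

The difference, the 3-fluorophenyl member's reaction energy less the cyanomethyl member's, is itself a reaction energy: that of a formal exchange, the 3-fluorophenyl member's reaction run forwards and the cyanomethyl member's run backwards.

The cyanomethyl member's reaction energy shifts by 0.0 kcal/mol between the gas phase and the conductor-like model of toluene; the 3-fluorophenyl member's shifts by -0.3 kcal/mol: the difference goes from +5.5 kcal/mol to +5.2 kcal/mol, a change of 0.3 kcal/mol.

The count for this class covers 1,477 pairs built from 1,515 reactions: a pair's difference changes by a median of 0.3 kcal/mol, against 0.6 kcal/mol for a reaction energy alone, both as sizes; in eight pairs out of ten the change is 0.6 kcal/mol or less; ranking is possible in the gas phase for 1,083 pairs: in the conductor-like model of toluene the ranking comes out the same in 1,015, opposite in none, too close to call in 68; this pair was itself counted.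

Looking ahead to the next pair of this class, carry the difference in the gas phase over unchanged; eight times out of ten the difference in the conductor-like model of toluene lies within 0.6 kcal/mol of that; of the 1,083 ranked pairs the ranking survives in 1,015; for a single reaction energy the median shift is 0.6 kcal/mol, two times the difference's 0.3 kcal/mol or more; the counts compare one setting with the other and give no verdict on the continuum model.

For this pair the rule is off by 0.3 kcal/mol, a miss within the 0.6 kcal/mol that covers eight pairs in ten; the cyanomethyl member stays the lower member, in the gas phase and in the conductor-like model of toluene.

How often such an estimate holds was counted on some computed cases of the class; for further cases it may hold less often.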